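Which bonds have to be made and broken in `COC[n:8]1[n:3][n:6][c:4](C(=O)OC)[n:9]1>>COC[N-:8][N+:9]#[C:4]C(=O)OC.[N:3]#[N:6]`? Two bonds break, C4-N6 and N8-N3, and no pair of atoms that is apart on the left is newly joined on the right.

As drawn, from left to right, this step is a loss of dinitrogen from a 2-substituted tetrazole to a nitrile imine.

What is the molecule on the left? It is one neutral molecule, built on a five-membered ring of four nitrogen atoms and one carbon atom, and all its atoms are drawn without formal charge.

What sits at the reacting atoms? N8 bears a methoxymethyl group, attached through its methylene carbon. C4 bears a methyl ester group, attached through its carbonyl carbon.

Where do the two cuts fall? C4-N6 and N8-N3 are the two ring bonds on either side of the N3-N6 pair. Cutting both opens the ring and takes N3 and N6 out of it as one unit.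

What is that unit on the right? It is dinitrogen, a neutral molecule of N3 and N6 alone, with N3-N6 drawn as a triple bond.

And what is the second molecule on the right? It is an open chain, neutral overall, in which C4-N9 is drawn as a triple bond. N9 carries a formal positive charge, and N8 carries a formal negative charge.

In this class one molecule becomes two; a reaction energy here is the product side's energy less the reactant side's, taken between the separate, relaxed molecules of the two sides; everything here is at B3LYP-D3(BJ)/def2-SVP in the gas phase, the geometries and harmonic frequencies too; free energies are for ideal gases at 298.15 K, each species at 1 atm. This step's reaction energy: 21.7 kcal/mol in electronic energy, 5.2 kcal/mol in free energy; the correction is -16.5 kcal/mol. The entropy term alone comes to -13.4 kcal/mol: two molecules move and turn freely where one did, and what was vibration is now free motion; beside the entropy term stands -3.1 kcal/mol of zero-point energy and thermal enthalpy. Across all classes, over 8,144 computed steps in which one molecule becomes two (none larger than 24 non-hydrogen atoms), around a median of -15.1 kcal/mol, four in five of the corrections lie from -17.1 kcal/mol to -13.3 kcal/mol; for a step whose class is not counted, that gives: electronic reaction energy less 15.1 kcal/mol, margin 2.0 kcal/mol. The margin is too narrow for some kinds of splitting, though, which take off about 18 kcal/mol. The 274 steps counted for this class have their median correction at -16.5 kcal/mol, and four in five of the corrections lie between -17.2 kcal/mol and -15.7 kcal/mol; the step told here stands inside that range. On a further step of the class the estimate of the reaction energy in free energy is its electronic reaction energy less 16.5 kcal/mol, give or take 0.8 kcal/mol (how far that range reaches from its median); neither margin says how accurate a reaction energy is at this level: each measures the spread of the correction. For this step the coarser estimate is 6.6 kcal/mol, the computed value 5.2 kcal/mol: 1.4 kcal/mol away, inside the coarser rule's margin of 2.0 kcal/mol. The class's rule on this step: 21.7 kcal/mol less 16.5 kcal/mol gives 5.2 kcal/mol, which is the computed value to the tenth; the nearer estimate is the class's.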